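Two bonds have to be made in `Clc1ccc([N:7]=[N+:8]=[N-:9])cc1.C[C:3]([N+](=O)[O-])=[CH2:2]>>C[C@:3]1([N+](=O)[O-])[N:9]=[N:8][N:7](c2ccc(Cl)cc2)[CH2:2]1`: N7-C2 forms and N9-C3 forms. Two others are drawn double in the reactants and single in the product: N7-N8 drops to a single bond and C2-C3 drops to a single bond. N9-N8 is drawn double on both sides of the arrow. No bond is marked as breaking, and every atom of both reactants ends up in the one product.

The structures say which atoms are involved. The azide is a chain of three nitrogens on a benzene ring: N7 carries the ring, N8 is the middle atom with a formal plus charge, and N9 is the terminal atom with a formal minus charge. A chlorine stands para to N7 on that ring and stays on its carbon. The alkene has a methylene end, C2, and a substituted end, C3, which carries a methyl group and a nitro group.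

Which nitrogen meets which carbon? As drawn, the aryl-bearing N7 bonds to the methylene end C2, and the terminal N9 bonds to C3. The product is a five-membered ring, read round as C3, N9, N8, N7 and C2. N7 now holds three single bonds: to N8, to C2 and to the chlorophenyl group. C3 holds four different groups, namely methyl, nitro, N9 and C2, so it is a stereocentre, and the product is drawn with one configuration there. N8 and N9 carry no formal charge in the product, and the formal charges left are those of the nitro group, whose own bonds are untouched. N7-C2 and N9-C3 form in the same step, and at its saddle point the reacting atoms N7, N8, N9, C2 and C3 form a ring of five atoms.

No structure was relaxed in a solvent: each number there rests on single points at the gas-phase geometries and is set against the gas phase; energies are electronic, at B3LYP-D3(BJ)/def2-SVP, the barrier counted from the complex of the two partners; 0.5 kcal/mol or less counts as about the same. For this step the calculation finds a barrier of 18.8 kcal/mol in the gas phase. The nitro group stands on C3, the carbon that receives N9. With the conductor-like model, acetonitrile lowers the barrier by 0.4 kcal/mol; toluene lowers it by 0.2 kcal/mol: both count as about the same as in the gas phase. With SMD, acetonitrile lowers the barrier by 1.1 kcal/mol; toluene lowers it by 0.8 kcal/mol. The two continuum models part most for acetonitrile: SMD gives a barrier 0.7 kcal/mol lower than the conductor-like model. The charges are IAO charges. The labelled atoms are the azide nitrogens N7, N8 and N9 and the alkene carbons C2 and C3; at them N7-C2 forms, N9-C3 forms, N7-N8 drops to a single bond and C2-C3 drops to a single bond. Signs aside, the labelled atoms bear 0.32 e less charge at the transition state than at the reactant end of the path. Take 100 steps computed alike whose labelled atoms bear over 0.10 e less charge, signs aside, at the transition state: acetonitrile in the conductor-like model lowers the barrier in 31 of them, leaves it about the same in 36 and raises it in 33; this step is among the 36 with about the same barrier; in SMD acetonitrile lowers this step's barrier.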